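`C[Si](C)(C)[N:2]=[N+:3]=[N-:9].CC(=O)[C:8]#[CH:7]`

Which of the bonds N2-C8, N9-C7, N3-N9 and C8-C7 have to be made and which broken in `C[Si](C)(C)[N:2]=[N+:3]=[N-:9].CC(=O)[C:8]#[CH:7]>>CC(=O)[c:8]1[n:2]([Si](C)(C)C)[n:3][n:9][cH:7]1`, and what barrier does this step have in two kinds of calculation? The step drawn here, read from left to right, is a 1,3-dipolar cycloaddition of an azide to an alkyne.

The bonds N2-C8 and N9-C7 have to be made, and the drawing shows none that breaks outright. One molecule, `C[Si](C)(C)[N:2]=[N+:3]=[N-:9]`, is trimethylsilyl azide: a chain of three nitrogens, N2, N3 and N9, with silicon on N2. That silicon carries three methyl groups. N2 is the nitrogen with the silyl group, N3 is the middle nitrogen with the formal positive charge, and N9 is the terminal nitrogen with the formal negative charge. The other molecule, `[CH:7]#[C:8]C(C)=O`, is a terminal alkyne with an acetyl group. Its two reacting carbons are joined by the triple bond C8-C7. C8 bears the carbonyl carbon of the acetyl group, and C7 bears a hydrogen.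

The new bonds join the two ends of the nitrogen chain to the two alkyne carbons. N2 bonds to C8, the carbon with the acetyl group, and N9 bonds to C7, the carbon with the hydrogen. The product, `CC(=O)[c:8]1[cH:7][n:9][n:3][n:2]1[Si](C)(C)C`, holds a new five-membered ring, a triazole. In it the nitrogen with the trimethylsilyl group stands next to the carbon with the acetyl group. C8-C7, a triple bond in the alkyne, is a ring bond there. N3-N9, a double bond in the azide, is a ring bond too. The formal charges of the azide are gone from the drawing of the product.

Gas phase, electronic energies, barriers from the separated molecules; the geometries come from B3LYP-D3(BJ)/def2-SVP. 18.7 kcal/mol at B3LYP/def2-SVP, 10.1 kcal/mol at B3LYP-D3(BJ)/def2-SVP: this step's barrier moves by -8.6 kcal/mol between the two. Over 131 steps of the class, computed alike, that change has a median of -6.6 kcal/mol; its middle eight tenths run from -8.0 kcal/mol to -5.2 kcal/mol: this step lies under the lower end of that span. For a next step of this class computed alike: add the class's median to the barrier at B3LYP/def2-SVP and allow for 1.4 kcal/mol: in eight of ten or more of these steps the sum lay that near the barrier at B3LYP-D3(BJ)/def2-SVP. This step's own sum, 12.1 kcal/mol, misses its barrier at B3LYP-D3(BJ)/def2-SVP by 2.0 kcal/mol: more than the allowance; with nothing added the two barriers lie 8.6 kcal/mol apart; this step is one of the 131 steps counted.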